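The question is what it takes to run `C/[C-:6]=C(\O)[N+:1](C)(C)[CH3:7]>>C[C:6](=C(O)[N:1](C)C)[CH3:7]`: how high the barrier stands, and what the saddle point between the two ends looks like.

The forecaster could see the structures, the bonds that change, the level and the medium. It could not see any number of the calculation. The drawing shows C6 with a formal negative charge and one methyl group, doubly bonded to the enol carbon. That enol carbon also carries the hydroxyl group and N1. N1 has a formal positive charge and three methyl groups, and C7 is one of these three. C7-N1 breaks and C7-C6 forms in the same step. The drawn product is neutral, with two methyl groups on C6 and a dimethylamino group left on the enol carbon.

The forecaster reasoned that C7 had to pass over the enol carbon on its way from N1 to C6. It reasoned that a methyl group offered no low-lying orbital for bridging two centres. The forecaster pictured a front-side displacement at a saturated carbon. It pictured the methyl inverted and held between C6 and N1, mistakenly pairing inversion with a front-side displacement, which goes with retention. The forecaster judged this arrangement to be electronically poor. It reasoned that the large driving force would leave this cost in place. It expected the cationic nitrogen to make the amine a reasonable leaving group and to cap the cost. It guessed the height of the barrier by weighing these considerations against each other. The forecaster reasoned that the migrating group had to bridge a fixed gap. It concluded that both partial bonds would be long. It expected the bond to nitrogen to be stretched from a short start. It expected C7-C6 to stay somewhat longer than that bond. It judged that the transition state would be central.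

Now the calculation. It locates a saddle point with a single imaginary frequency of 558i cm-1, and along the path the bonds change in one stage. The motion across the saddle divides between the two bonds: C7-N1 makes up 81% of the stretching of the two forming and breaking bonds in the imaginary mode, and C7-C6 makes up 19% of the stretching of the two forming and breaking bonds in the imaginary mode.

For the energies, what follows is electronic energy at ωB97M-V/def2-TZVP on geometries from B3LYP-D3(BJ)/def2-SVP in the gas phase wherever nothing else is named, with each barrier counted from the minimum at the reactant end of the path. On the geometries optimised at B3LYP-D3(BJ)/def2-SVP, the saddle point's and those of the minima on both sides, the barrier in electronic energy above the minimum at the reactant end of the path in the gas phase comes to 33.1 kcal/mol at B3LYP-D3(BJ)/def2-SVP, 42.0 kcal/mol at M06-2X/def2-TZVP and 40.4 kcal/mol at ωB97M-V/def2-TZVP. The blind forecast of 31.0 kcal/mol for the barrier in electronic energy above the minimum at the reactant end of the path at ωB97M-V/def2-TZVP//B3LYP-D3(BJ)/def2-SVP in the gas phase was 9.4 kcal/mol too low. The whole step carries a reaction energy in electronic energy between the minima at the two ends of the path at ωB97M-V/def2-TZVP//B3LYP-D3(BJ)/def2-SVP in the gas phase that comes to -68.8 kcal/mol.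

The geometry comes next. The bond to nitrogen has a C7-N1 distance of 1.49 Å at the reactant end of the path and a C7-N1 distance of 2.02 Å at the transition state. The forecast of 2.00 Å for C7-N1 was 0.02 Å too short, which counts as a hit. The bond to C6 has a C7-C6 distance of 1.50 Å at the product end of the path and a C7-C6 distance of 2.38 Å at the transition state. For this new bond, the forecast of 2.12 Å for C7-C6 was 0.26 Å too short.

The electronic side of the migration remains. Here the charges are IAO charges and the bond orders are of Wiberg's kind, in the IAO basis, at B3LYP-D3(BJ)/def2-SVP. The atom drawn with the formal negative charge has C6 with a charge of -0.47 e at the reactant end of the path, then C6 with a charge of -0.33 e at the transition state. The nitrogen pairs N1 with a charge of 0.07 e at the reactant end of the path with N1 with a charge of -0.06 e at the transition state. The migrating carbon pairs C7 with a charge of -0.28 e at the reactant end of the path with C7 with a charge of -0.29 e at the transition state.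

In bond order, the calculation has C7-C6 with a bond order of 0.44, beside C7-N1 with a bond order of 0.45. Measured against the two ends of the path, C7-C6 stands at 41% of its change in bond order, and C7-N1 stands at 53% of its change in bond order. On average the two forming and breaking bonds stand at 47% of their change in bond order. As for where the saddle point lies along the migration, the blind forecast that the transition state would be central holds: the transition state is central.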